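At the reactant end of the path, before any bond has started to change, there are two molecules, and the step that joins them is drawn as `O=[C:5]=[CH:7]F.C[CH:3]=[O:2]>>C[C@H:3]1[C@@H:7](F)[C:5](=O)[O:2]1`.

The step drawn here, read from left to right, is a [2+2] cycloaddition of a ketene with a carbonyl compound to a beta-lactone.

What is the first molecule? It is `O=[C:5]=[CH:7]F`, a ketene with a fluorine on its terminal carbon. C5 is the central carbon of the ketene unit: it carries a double bond to an unlabelled oxygen and a double bond to C7. C7 carries the fluorine and one hydrogen.

What is the second molecule? It is `C[CH:3]=[O:2]`, acetaldehyde. C3 is its carbonyl carbon, joined to O2 by a double bond. C3 also carries a methyl group and one hydrogen, and O2 carries nothing further.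

Which bonds are new? Two bonds form, and each links one molecule to the other. C7-C3 is a new bond between the fluorine-bearing carbon of the ketene and the carbonyl carbon of the aldehyde. C5-O2 is a new bond between the central carbon of the ketene and the oxygen of the aldehyde.

What becomes of the double bonds at these atoms? C7-C5 drops to a single bond, and C3-O2 drops to a single bond. Both atom pairs stay joined, and the drawn step cuts no bond outright. The double bond from C5 to the unlabelled oxygen stands on both sides of the arrow as drawn.

What comes out? The product is `C[C@H:3]1[C@@H:7](F)[C:5](=O)[O:2]1`. The drawn product holds a four-membered ring. Going round it, O2 is bonded to C3, C3 to C7, C7 to C5, and C5 back to O2.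

What does each ring atom bear? C3 bears the methyl group and a hydrogen, C7 bears the fluorine and a hydrogen, and C5 bears the carbonyl oxygen outside the ring. O2 bears no group. The methyl group and the fluorine thus stand on neighbouring ring carbons, joined through the new bond C7-C3. Both C3 and C7 are stereocentres in the drawn product, and neither is one in the drawn reactants.

How far a bond has come means the share that it has made of its change in Wiberg bond order between the path's two ends; energies are electronic, at B3LYP-D3(BJ)/def2-SVP, in the gas phase, counted from the complex of the two partners.

16.5 kcal/mol is the barrier, -37.4 kcal/mol the reaction energy.

The saddle point has C7-C3 at 2.37 Å (bond order 0.24) and C5-O2 at 1.84 Å (bond order 0.38).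

The 342 steps of its class, computed alike, have a median of 34% for how far the two forming bonds have come at the saddle point, and eight of ten lie between 29% and 41%; here it is 30% on the mean: this step lies at the lower edge of that span, within a point of its end.

Of these steps the half with a reaction energy of -30.7 kcal/mol or under has its saddle points at a median of 32%, the other half at 36%: 4 points apart, the more downhill half the less far along, but step by step the tie is weak (a correlation of +0.33 between reaction energy and progress; under +0.50): in this class the two halves do not part clearly; this step is of the more downhill half.

Its class beside two others computed alike, in the order of their median reaction energies; each gives that median and the median of how far the bonds have come at the saddle points: 258 steps of the kind a 1,3-dipolar cycloaddition of an azomethine ylide to an alkene: -43.0 kcal/mol, 27%; this step's own class, 342 steps: -30.7 kcal/mol, 34%; 143 steps of the kind a [2+2] cycloreversion of a beta-lactone to a ketene and a carbonyl compound: +25.4 kcal/mol, 62%.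

A next step of this step's class has 7 points to allow for around the class's median: eight of ten or more of its steps keep within that.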